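`C[C:9](=[C:4](C)[CH3:5])[NH:8][C:1](N)=O`

Six atoms carry every change of bonding in this step: C1, H5, C5, C4, C9 and N8, and at the saddle point these reacting atoms form a ring of six. The reactant `C[C:9](=[C:4](C)[CH3:5])[NH:8][C:1](N)=O` holds a urea unit whose nitrogen N8 is joined on one side to the carbonyl carbon C1 and on the other to the alkene carbon C9. The neighbouring alkene carbon C4 bears the methyl carbon C5, and H5 is one of the hydrogens on C5. The whole change is `C[C:9](=[C:4](C)[CH3:5])[NH:8][C:1](N)=O>>[H]/[N:8]=[C:9](\C)[C:4](C)=[CH2:5].N[CH:1]=O`. Read from the drawn structures, C5-H5 breaks and C1-H5 forms, so the hydrogen passes from the methyl group to the carbonyl carbon. N8-C1 breaks, and the molecule parts into two fragments. Along the remaining chain, C5-C4 rises to a double bond, C9-C4 drops to a single bond, and N8-C9 rises to a double bond. The products are the unsaturated imine `[H]/N=C(\C)C(=C)C` and formamide, `NC=O`.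

The saddle point and the minima on both sides of it were optimised at one level, and every other level is a single point on those geometries. How high is the barrier at the level of the geometries? What does each of the other levels give for it, and what for the reaction energy? For all energies that follow, the level is B3LYP-D3(BJ)/def2-SVP in the gas phase and the energies are given in electronic energy, unless something else is named; a barrier is counted from the minimum at the reactant end of the path.

For the climb to the saddle point, with the saddle point and the minima on both sides kept as optimised at B3LYP-D3(BJ)/def2-SVP, the barrier in electronic energy above the minimum at the reactant end of the path in the gas phase comes to 63.6 kcal/mol at B3LYP-D3(BJ)/def2-SVP, 64.6 kcal/mol at B3LYP/def2-SVP, 70.7 kcal/mol at M06-2X/def2-TZVP and 70.1 kcal/mol at ωB97M-V/def2-TZVP.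

The reaction energies come next, in the same order of levels. The geometry's own level yields a 25.5 kcal/mol reaction energy in electronic energy between the minima at the two ends of the path at B3LYP-D3(BJ)/def2-SVP in the gas phase. The single points then give a 25.6 kcal/mol reaction energy in electronic energy between the minima at the two ends of the path at B3LYP/def2-SVP//B3LYP-D3(BJ)/def2-SVP in the gas phase. Next stands a 25.2 kcal/mol reaction energy in electronic energy between the minima at the two ends of the path at M06-2X/def2-TZVP//B3LYP-D3(BJ)/def2-SVP in the gas phase. The remaining level returns a 24.3 kcal/mol reaction energy in electronic energy between the minima at the two ends of the path at ωB97M-V/def2-TZVP//B3LYP-D3(BJ)/def2-SVP in the gas phase.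

The shifts of the barrier are taken level by level. Set against B3LYP-D3(BJ)/def2-SVP, B3LYP/def2-SVP//B3LYP-D3(BJ)/def2-SVP moves the barrier, counted from the minimum at the reactant end of the path, by 1.0 kcal/mol, which counts as about the same, both in electronic energy in the gas phase. Set against B3LYP-D3(BJ)/def2-SVP, M06-2X/def2-TZVP//B3LYP-D3(BJ)/def2-SVP raises the barrier, counted from the minimum at the reactant end of the path, by 7.1 kcal/mol, both in electronic energy in the gas phase. Set against B3LYP-D3(BJ)/def2-SVP, ωB97M-V/def2-TZVP//B3LYP-D3(BJ)/def2-SVP raises the barrier, counted from the minimum at the reactant end of the path, by 6.5 kcal/mol, both in electronic energy in the gas phase.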